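Which bonds have to be made and broken, and between which labelled atoms, in `C[N+:5](C)(C)[N-:1][C:9](=[O:4])[c:8]1ccncc1>>C[N:5](C)C.c1c[c:8]([N:1]=[C:9]=[O:4])ccn1`?

As drawn, from left to right, this step is a Curtius-type rearrangement of an N-acyl aminimide, the carbon group passing from the acyl carbon to nitrogen as the tertiary amine leaves.

Let us take the bonds one at a time. C8-N1 forms, C8-C9 breaks and N1-N5 breaks. C9-N1 rises to a double bond.

Now look at what sits at each reacting atom. In the reactant, N5 carries three methyl groups and a formal plus charge, and it is bonded to N1, which carries a formal minus charge. The remaining partner of N1 is the acyl carbon C9. C9 is double-bonded to O4 and singly bonded to C8. C8 is a carbon of a six-membered pyridine ring, and the ring nitrogen stands opposite C8, at the para position.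

On the right, N5 is the neutral nitrogen of trimethylamine. The second product is an isocyanate: N1 stands between the ring carbon C8 and C9, and O4 closes the chain as the terminal atom on C9.

No structure was relaxed in a solvent model: each such model acts on the gas-phase geometries as they are; a barrier is counted from the reactant at its lowest located minimum; one level serves throughout, B3LYP-D3(BJ)/def2-SVP, and the energies are electronic.

From the gas phase to a conductor-like polarizable continuum model of toluene this step's barrier goes from 36.7 kcal/mol to 39.4 kcal/mol, and the shift is +2.7 kcal/mol.

Across the 33 steps counted in this class, this change of medium moves the barrier by +2.9 kcal/mol in the median; +2.3 kcal/mol to +3.2 kcal/mol covers eight of ten steps; this step is one of the counted; it lies within that span.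

If a further step of this class is in question, the class's rule gives that step's barrier in the conductor-like model of toluene as the one in the gas phase plus 2.9 kcal/mol, plus or minus 0.6 kcal/mol (so far does the span reach from its median); the margin speaks of the shift alone and leaves open whether the continuum model is right.

This step's barrier by the rule is 36.7 kcal/mol plus 2.9 kcal/mol, which is 39.6 kcal/mol; in the conductor-like model of toluene the calculation finds 39.4 kcal/mol, a distance of 0.2 kcal/mol, inside the margin; the barrier in the gas phase, left as it is, lies 2.7 kcal/mol from the value computed in the conductor-like model of toluene.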